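`[H]/N=C1/[C:3](C)=[C:6]([NH2:7])[CH:2]1C`

Start with the bonds you have to make and break, C2-C3 to make and C2-C6 to break, and read them off the reaction: `[H]/N=C1/[C:3](C)=[C:6]([NH2:7])[CH:2]1C>>[H]/N=C1/[C:3](C)([C-:6]=[NH2+:7])[CH:2]1C`. This step is classed by the bonds that change in it: a carbon-carbon bond forms, a carbon-carbon bond breaks, a carbon-nitrogen single bond becomes a double bond and a carbon-carbon double bond becomes a single bond; the other members are steps that start from one molecule, taken from a public data set and computed anew, that share this pattern. The sorting looks at the changing bonds and at which of them share an atom, at nothing beyond in the molecule; the members hold up to 10 non-hydrogen atoms.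

What do you have in front of you at the start? You have one neutral molecule built on a four-membered carbon ring, whose ring atoms are the imine carbon, C3, C6 and C2. The imine carbon carries a double bond to a nitrogen outside the ring, and that nitrogen bears one hydrogen. C3 bears a methyl group and is double-bonded to C6. C6 bears the amino group, with N7 as its nitrogen. And C2? It is the saturated ring atom, bonded to C6 and the imine carbon, and it bears one hydrogen and one methyl group. In the same step C2-C3 forms and C2-C6 breaks. C6-C3 drops to a single bond. C6-N7 rises to a double bond. What is new in the product? A three-membered ring of C2, C3 and the imine carbon is new. C3 now bears C6 outside the ring. C6 is bonded to C3 and N7 alone and carries a formal negative charge, and N7, with its two hydrogens, carries a formal positive charge.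

The two barriers told here count from the minimum at the reactant end of the path; in this class one molecule passes through the saddle point; all at B3LYP-D3(BJ)/def2-SVP, geometries and harmonic frequencies too, as an ideal gas at 298.15 K and 1 atm. To the electronic barrier are added the changes in zero-point energy and thermal enthalpy and the entropy term, which is minus the temperature times the change in entropy. This step has an electronic barrier of 72.7 kcal/mol; in free energy it stands at 70.2 kcal/mol: a correction of -2.5 kcal/mol. One molecule keeps its translation and nearly all its rotation: the entropy term alone comes to -0.1 kcal/mol. 110 steps of the class are counted: their median correction is -1.6 kcal/mol, and four of five run from -2.5 kcal/mol to -0.8 kcal/mol; this step's correction lies at the lower end of that range. On a further step of the class take 1.6 kcal/mol off the electronic barrier and keep a margin of 0.9 kcal/mol: that held in at least four of five counted steps. Tried on this step: 72.7 kcal/mol with 1.6 kcal/mol taken off comes to 71.1 kcal/mol; the calculation gives 70.2 kcal/mol: 0.9 kcal/mol off, inside the margin.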